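`CC(=O)OC[c:11]1[c:2]([O:9][CH2:1][CH:6]=[CH2:7])cc[cH:8][cH:3]1`

Let us start with what sits around the reacting atoms as drawn. O9 links the ring carbon C2 to an allyl chain made of C1, C6 and C7. C11, the ring neighbour of C2, carries an acetoxymethyl group and no hydrogen. On its other side lies C3, a ring carbon with one hydrogen, and C3 is bonded to C8.

We write the step on the board: `CC(=O)OC[c:11]1[c:2]([O:9][CH2:1][CH:6]=[CH2:7])cc[cH:8][cH:3]1>>CC(=O)OC[C@:11]1([CH2:7][CH:6]=[CH2:1])[C:2](=[O:9])C=C[CH:8]=[CH:3]1`.

As drawn, from left to right, this step is a Claisen-type [3,3]-sigmatropic rearrangement of an allyl vinyl or allyl aryl ether, sulfide or amine.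

Now we read the two sides against each other. C11-C7 forms and O9-C1 breaks. C2-O9 rises to a double bond, so the product holds a ketone. C1-C6 rises to a double bond and C6-C7 drops to a single bond, so the allyl chain now ends in a methylene group at C1. In the ring, C11-C2 and C3-C11 drop to single bonds and C8-C3 rises to a double bond. C11 now bears the acetoxymethyl group and the new allyl chain.

The saddle point and the minima on both sides are optimised at B3LYP-D3(BJ)/def2-SVP, in the gas phase. Each other level is a single point on those geometries. In the optimised saddle point, six of the eight labelled atoms form a ring, in a boat. We have three questions for the board. How high is the barrier at each level? What reaction energy does each level give? How far does each barrier stand from the one at the level of the geometry?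

What follows is electronic energy at B3LYP-D3(BJ)/def2-SVP in the gas phase, with each barrier counted from the reactant at its lowest located minimum, wherever nothing else is named. As for the climb to the saddle point, keeping the structures of the saddle point and of the minima on both sides as B3LYP-D3(BJ)/def2-SVP gave them, the barrier in electronic energy above the reactant at its lowest located minimum in the gas phase is 38.2 kcal/mol at B3LYP-D3(BJ)/def2-SVP, 41.4 kcal/mol at B3LYP/6-31G(d), 36.3 kcal/mol at B3LYP-D3(BJ)/def2-TZVP, 45.4 kcal/mol at M06-2X/6-311+G(d,p), 43.5 kcal/mol at ωB97X-D/6-311+G(d,p) and 46.9 kcal/mol at ωB97X-D/def2-SVP.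

Now the other end of the path, the product. We begin the column with a reaction energy of 11.7 kcal/mol at B3LYP-D3(BJ)/def2-SVP in the gas phase, in electronic energy, between the reactant and the product, each at its lowest located minimum. Beneath it we write a reaction energy of 14.1 kcal/mol at B3LYP/6-31G(d)//B3LYP-D3(BJ)/def2-SVP in the gas phase, in electronic energy, between the reactant and the product, each at its lowest located minimum. Next comes a reaction energy of 11.2 kcal/mol at B3LYP-D3(BJ)/def2-TZVP//B3LYP-D3(BJ)/def2-SVP in the gas phase, in electronic energy, between the reactant and the product, each at its lowest located minimum. The column continues with a reaction energy of 10.0 kcal/mol at M06-2X/6-311+G(d,p)//B3LYP-D3(BJ)/def2-SVP in the gas phase, in electronic energy, between the reactant and the product, each at its lowest located minimum. Its last two entries are a reaction energy of 8.3 kcal/mol at ωB97X-D/6-311+G(d,p)//B3LYP-D3(BJ)/def2-SVP in the gas phase, in electronic energy, between the reactant and the product, each at its lowest located minimum and a reaction energy of 10.5 kcal/mol at ωB97X-D/def2-SVP//B3LYP-D3(BJ)/def2-SVP in the gas phase, in electronic energy, between the reactant and the product, each at its lowest located minimum.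

Back to the barriers, for the third question, taking the levels in the same order. On the first line, with B3LYP-D3(BJ)/def2-SVP as the reference, B3LYP/6-31G(d)//B3LYP-D3(BJ)/def2-SVP gives a barrier, counted from the reactant at its lowest located minimum, that is 3.2 kcal/mol higher, in electronic energy in the gas phase. On the second line, with B3LYP-D3(BJ)/def2-SVP as the reference, B3LYP-D3(BJ)/def2-TZVP//B3LYP-D3(BJ)/def2-SVP gives a barrier, counted from the reactant at its lowest located minimum, that is 1.9 kcal/mol lower, in electronic energy in the gas phase. On the third line, with B3LYP-D3(BJ)/def2-SVP as the reference, M06-2X/6-311+G(d,p)//B3LYP-D3(BJ)/def2-SVP gives a barrier, counted from the reactant at its lowest located minimum, that is 7.2 kcal/mol higher, in electronic energy in the gas phase. On the fourth line, with B3LYP-D3(BJ)/def2-SVP as the reference, ωB97X-D/6-311+G(d,p)//B3LYP-D3(BJ)/def2-SVP gives a barrier, counted from the reactant at its lowest located minimum, that is 5.3 kcal/mol higher, in electronic energy in the gas phase. And on the fifth line, with B3LYP-D3(BJ)/def2-SVP as the reference, ωB97X-D/def2-SVP//B3LYP-D3(BJ)/def2-SVP gives a barrier, counted from the reactant at its lowest located minimum, that is 8.7 kcal/mol higher, in electronic energy in the gas phase.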